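How far along its path does the saddle point of this step lie, and does that go with other steps of its kind?

Let us start with the groups on the reacting atoms, as the drawing has them: `CC/[CH:6]=[O+:1]/[BH3-:7]>>CC[CH2:6][O:1][BH2:7]`. On the left, C6 carries an ethyl group and one hydrogen, and a double bond joins it to O1. The methylene of the ethyl group stands right next to C6, and a methyl end lies beyond it. O1 has two neighbours, C6 on one side and B7 on the other, and it bears a formal positive charge. B7 carries three hydrogens, one of them named H7, and it bears a formal negative charge. Without the labels, the molecule on the left is `[BH3-]/[O+]=C/CC` and the molecule on the right is `BOCCC`.

As drawn, from left to right, this step is a hydride shift from boron to carbon in the Lewis adduct of a borane and a carbonyl compound.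

Now let us go through the atoms one at a time, from left to right across the arrow. H7 starts on B7 and ends on C6. The H7-C6 bond forms and the B7-H7 bond breaks, and these are the two bonds that the drawing shows as made and lost. C6-O1 drops to a single bond. The formal charges on O1 and B7 appear on the left and are absent on the right. B7-O1 is drawn as a single line on both sides of the arrow, and O1 stands between C6 and B7 on both sides as well.

Next, look at what each atom bears on the right. C6 carries the ethyl group, the former H7 and the hydrogen that it had from the start, and O1 is its fourth neighbour. The three carbons now form an open chain that ends at O1. O1 links that chain to B7, and B7 keeps its two remaining hydrogens. The ethyl group appears unchanged on both sides of the arrow. The two hydrogens that stay on B7 do the same. All the bonds that change therefore lie among four atoms, C6, O1, B7 and H7.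

Counted from the minimum at the reactant end of the path, the energies are electronic, at B3LYP-D3(BJ)/def2-SVP in the gas phase; how far a bond has come is measured by the share made of its change in Wiberg bond order from end to end of the path. This step's barrier is 15.3 kcal/mol and its reaction energy -37.7 kcal/mol. The saddle point has H7-C6 at 2.11 Å (bond order 0.06) and B7-H7 at 1.24 Å (bond order 0.88). The 85 steps of its class, computed alike, have a median of 10% for how far the two forming and breaking bonds have come at the saddle point, and eight of ten lie between 4% and 14%; here it is 6% on the mean: this step lies inside that span. These steps split at their median reaction energy, -37.5 kcal/mol: the more downhill half has its saddle points at a median of 12%, the other half at 10%: 2 points apart, the more downhill half the further along, but step by step the tie is weak (a correlation of -0.16 between reaction energy and progress; short of -0.50): in this class the two halves do not part clearly; this step is of the more downhill half. Beside two other classes computed alike, from the most downhill on, each with its median reaction energy and the median of how far the bonds have come at its saddle points: this step's own class, 85 steps: -37.5 kcal/mol, 10%; 39 steps of the kind a 1,3-dipolar cycloaddition of a nitrone to an imine: -12.6 kcal/mol, 44%; 75 steps of the kind a 1,3-dipolar cycloaddition of nitrous oxide to an alkene: +0.9 kcal/mol, 42%. Eight of ten or more of the steps of this step's class keep within 6 points of its median; allow for as much on a next step of the class. At the more reliable ωB97M-V/def2-TZVP the median reaction energy for the 1,3-dipolar cycloaddition of nitrous oxide to an alkene would be about -5 kcal/mol in place of +0.9 kcal/mol, so over half of the steps counted for it are downhill, not uphill.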